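Student: How close can someone come to the barrier and the saddle point of this fragmentation when only the drawn structures are at hand?

Tutor: Begin with what the forecaster could see. It had the reactant `C=[C:7](/[N:6]=[N:2]\O)[CH:1](O)[CH3:5]`, the two products `O[CH:1]=[CH2:5]` and `C=[C:7]=[N:6][NH:2]O`, and the list of bonds that change. It had no energy, no length and no bond order from any calculation.

Reading the structures is free to anyone. H5 sits on the methyl carbon C5. C5 is joined to C1, which bears a hydroxyl group, and C1 is joined to C7. C7 carries N6, and N6 is doubly bonded to N2, which bears the other hydroxyl group. In the products C5-H5 breaks, N2-H5 forms and C1-C7 breaks, so the molecule falls into two fragments. The reacting atoms H5, C5, C1, C7, N6 and N2 make up a ring of six atoms at the transition state.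

Now the reasoning. The forecaster pictured a cyclic shift of hydrogen coupled to the cleavage of a carbon-carbon bond, with no charges created. It reasoned that the hydroxyl group on C1 should ease the cleavage by feeding electron density into the departing bond and by stabilising the new alkene. The forecaster thought N2 would take up the hydrogen readily. Against this the forecaster reasoned that a strong carbon-carbon single bond would have to be given up, and that C7 would have to become a cumulated carbon. The forecaster concluded that the helping groups should bring the barrier below what an all-carbon case of this kind would need. For the geometry it expected C1-C7 to be stretched beyond a single bond but still partly intact. The hydrogen was expected to sit between C5 and N2, with its distance to N2 somewhat beyond that of a finished bond. The forecaster judged that both coordinates would be about midway, and it concluded that the transition state should be central.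

Then the calculation, starting with the geometry. For the hydrogen, the optimised saddle point has N2-H5 at 1.38 Å at the transition state, against N2-H5 at 1.02 Å at the product end of the path. The blind forecast of 1.35 Å for N2-H5 at the transition state is 0.03 Å shorter than the calculated value and counts as a hit. The carbon-carbon bond starts with C1-C7 at 1.54 Å at the reactant end of the path and is found with C1-C7 at 2.56 Å at the transition state. On this distance, the forecast of 2.15 Å for C1-C7 is 0.41 Å shorter than the calculated value.

How far has each bond come? A word on terms: by bond order is meant the Wiberg bond order in the IAO basis, by charge the IAO charge. Counted that way, N2-H5 has covered 43% of the way to its product bond order at the transition state, and C5-H5 has covered 47% of the way to its product bond order. For the third bond, C1-C7 has covered 81% of the way to its product bond order. That puts this cleavage further along than the forecaster's guess of about midway. Over all of them, on average the three forming and breaking bonds stand at 57% of their change in bond order. As to where the saddle point lies, the blind forecast that the transition state would be central holds: the saddle point is central.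

The energy remains, and its convention comes with it: what follows is electronic energy at B3LYP-D3(BJ)/def2-SVP in the gas phase wherever nothing else is named, with each barrier counted from the minimum at the reactant end of the path. The climb out of the reactant is a barrier in electronic energy above the minimum at the reactant end of the path at B3LYP-D3(BJ)/def2-SVP in the gas phase that comes to 62.9 kcal/mol. Here the blind forecast of 36.0 kcal/mol for the barrier in electronic energy above the minimum at the reactant end of the path at B3LYP-D3(BJ)/def2-SVP in the gas phase lies 26.9 kcal/mol under the calculated value. B3LYP-D3(BJ)/def2-SVP puts this step's barrier too low: on the same geometries ωB97M-V/def2-TZVP gives 70.4 kcal/mol.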